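Every bond stays in place on both sides of this step, and the start and the end carry one and the same drawing. The step, each time, is the passage of two joined aromatic rings through one plane. All figures in this answer come from a single computational treatment of the three structures. The origin of energies and geometries is OrbMol v2, which is a neural network potential.

The first molecule is `n1[c:8]([NH:2]C(Nc2c(C(C)C)cccc2C(C)C)=O)[n:7](-[c:5]2[c:4](Cl)ccc([cH:3]2)C(=O)O)[c:1]2c1cccc2`, compound P. Its axis N7-C5 joins the ring nitrogen of a benzimidazole to a benzene ring with a carboxylic acid and a chlorine, and N2 on C8 belongs to a urea whose far nitrogen holds a diisopropylphenyl ring. Of the four atoms beside the axis of compound P, C1 belongs to a fused ring, C8 bears a nitrogen substituent, C3 bears a hydrogen and C4 bears a chlorine. In the flat form of compound P C8 lines up with C3, and C1 with C4.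

The second molecule is `n1cc2[cH:12][c:15](-[c:13]3[c:16](ccc[c:14]3[Cl:9])Cl)[c:10]([NH:11]C)nc2nc1C`, compound Q. Its axis C15-C13 joins a fused pair of nitrogen-containing aromatic rings, with a methylamino group on C10, to a dichlorophenyl ring. Around C15-C13 of compound Q, C12 bears a hydrogen, C10 bears a nitrogen substituent, C14 bears a chlorine and C16 bears a chlorine. Going through the plane brings C10 of compound Q past C14 and C12 past C16.

The third molecule is `[NH:22](C(=O)N[C@H]1COC(O[C@H]1c1ccccc1)(C)C)[c:20]1ccc[cH:17][c:19]1-[c:23]1[cH:21]ccc[c:18]1Cl`, compound R. Its axis C19-C23 joins the two benzene rings of a chlorobiphenyl, and N22 on C20 belongs to a urea that leads to a dioxane ring with a phenyl group. Around C19-C23 of compound R, C17 bears a hydrogen, C20 bears a nitrogen substituent, C21 bears a hydrogen and C18 bears a chlorine. At the saddle point C20 of compound R faces C21 and C17 faces C18.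

How do the three barriers rank?

Gas-phase electronic energy is meant, measured from the starting form. The calculation gives a saddle point 27.3 kcal/mol above the start for compound P and a saddle point 35.7 kcal/mol above the start for compound Q. It also gives a saddle point 20.9 kcal/mol above the start for compound R. Each barrier comes from one starting conformer only. The geometry of each turn can now be read in the order of the drawings.

The angle between the two ring planes of compound P goes from about 75° before the turn to 12° in the transition structure and to about 60° after the turn. Where C8 of compound P passes C3, N2···H3 closes to 2.04 Å in the transition structure. The end of compound P lies at 0.2 kcal/mol against the start, which counts as level.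

The angle between the two ring planes of compound Q reads 12° at the transition state, against about 85° before the turn and about 85° after the turn. Where C10 of compound Q passes C14, the nearest approach is H11···Cl9 at 2.25 Å. The end minus the start of compound Q is 0.0 kcal/mol, too little to call one the lower.

The angle between the two ring planes of compound R is about 75° before the turn, 2° at the saddle point and about 75° after the turn. At the transition state, where C20 of compound R meets C21, N22···H21 is down to 2.02 Å. A turn about N22-C20 of compound R comes with the motion. The end minus the start of compound R comes to 0.5 kcal/mol, and the two count as level.

The answer to the question follows from these figures. Ranked by rising barrier: compound R, compound P, compound Q. The drawings also differ away from the axis: compound P has a carboxylic acid, compound Q a methyl group on its outer ring, and compound R a phenyl group and an acetal. These are different molecules, so a gap in barrier need not come from the axis alone. A word on the method completes the answer. The potential mimics ωB97M-V in def2-TZVPD. A last limit concerns the path itself. Each molecule has a single located transition state here, and more may exist.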